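Two substituents mark the drawing of this step, a methyl ester group and a fluorine atom, and they stand on the two carbons of one carbon-carbon double bond in a bridged bicyclic ketone: `COC(=O)[C:2]1=[C:9](F)[C@@H:8]2CC[C@H:4]1[C:3]2=[O:5]>>COC(=O)[C:2]1=[CH:4]CC[CH:8]=[C:9]1F.[C-:3]#[O+:5]`. The step drawn here, read from left to right, is a cheletropic loss of carbon monoxide from a cyclic ketone to a diene.

In the ketone `COC(=O)[C:2]1=[C:9](F)[C@@H:8]2CC[C@H:4]1[C:3]2=[O:5]`, a six-membered carbocycle runs from C2 to C9, on to C8, through two methylene carbons to C4, and back to C2. The carbonyl carbon C3 spans that ring as a bridge of one atom, bonded to C8 and to C4, and it carries O5. C2 bears the ester group, attached through the ester's own carbonyl carbon, and C9 bears the fluorine. C8 and C4 each bear one hydrogen and one methylene group, and both are stereocentres as drawn. The two bonds to C3 differ in their surroundings: C8 is the neighbour of the fluorine-bearing C9, whereas C4 is the neighbour of the ester-bearing C2.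

Two bonds break in this step, C8-C3 and C4-C3, and none forms. C3 departs with O5 as carbon monoxide, `[C-:3]#[O+:5]`, and C3-O5, drawn double in the ketone, is drawn triple there. In the ring left behind, C8-C9 rises to a double bond, C2-C4 rises to a double bond, and C9-C2 drops to a single bond. The diene `COC(=O)[C:2]1=[CH:4]CC[CH:8]=[C:9]1F` keeps the same six ring carbons as the carbocycle of the ketone. The ester group remains on C2 and the fluorine on C9, so both substituents now sit on the two inner carbons of the diene. C4 and C8 are its two outer carbons, each bearing one hydrogen, and neither is a stereocentre any longer. The two methylene carbons stay as they were, joining C4 to C8 on the saturated side of the ring.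

The drawings give the two ends of the step and nothing in between. A path followed from the saddle point down to both ends supplies the rest. How far have C8-C3 and C4-C3 come at that saddle point?

How far a bond has come means the share that it has made of its change in Wiberg bond order between the path's two ends; energies are electronic, at B3LYP-D3(BJ)/def2-SVP, in the gas phase, counted from the minimum at the reactant end of the path. 33.8 kcal/mol is the barrier, +7.8 kcal/mol the reaction energy. At the saddle point C8-C3 measures 2.31 Å (bond order 0.28) and C4-C3 measures 1.97 Å (bond order 0.47). There the two breaking bonds have come 59% of their way on the mean; in its class, 333 steps computed alike, the median is 58% and eight of ten lie between 56% and 60%: this step lies at the upper edge of that span, within a point of its end. Cut in two at their median reaction energy, +28.4 kcal/mol, these steps stand so: the less uphill half has its saddle points at a median of 57%, the other half at 58%: within a point of each other: in this class the two halves do not part; this step is of the less uphill half. Three classes, computed alike and ordered by their median reaction energies, each with that median and, behind it, the median of how far the bonds have come at its saddle points: a 1,3-dipolar cycloaddition of a nitrile ylide to an alkyne, 46 steps: -91.5 kcal/mol, 16%; a [3,3]-sigmatropic rearrangement of an allylic cyanate or thiocyanate to an isocyanate or isothiocyanate, 162 steps: -29.8 kcal/mol, 38%; this step's class, 333 steps: +28.4 kcal/mol, 58%. Within 2 points of the median of this step's class: there lie eight of ten or more of its steps, and so much a next step of the class has to allow for.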